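What could a forecaster see here, and what not? It had the drawn step, `[CH:9]#[N+:4][NH-:7].Brc1ccc([C:8]#[CH:5])cc1>>Brc1ccc(-[c:8]2[nH:7][n:4][cH:9][cH:5]2)cc1`, and the list of bonds that change. Energies, lengths and charges stayed hidden from it. The step drawn here, read from left to right, is a 1,3-dipolar cycloaddition of a nitrile imine to an alkyne. Partner A is `[CH:9]#[N+:4][NH-:7]`, which bears N4, N7 and C9, and partner B is `[CH:5]#[C:8]c1ccc(Br)cc1`, which bears C5 and C8.

Read the drawing first. In partner A, C9 carries a hydrogen and is joined to N4, which bears the formal positive charge. N7 stands at the other end and bears a hydrogen and the formal negative charge. In partner B, C5 is the terminal alkyne carbon and C8 carries the bromophenyl ring. Two bonds form, C9-C5 and N7-C8, and the drawn product holds a ring of five atoms. Three things need answers: how high the barrier stands, how long those two bonds are at the transition state, and where that point lies on the path.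

The forecaster argued that the dipole was small and reactive. It expected the closure to the new ring to be strongly favourable, which should keep the electronic barrier down. The free-energy barrier above the complex should also carry an entropic cost for locking the two partners into the cyclic geometry. The forecaster pictured C9 as the nucleophilic end of partner A. C5 should be the electrophilic end of partner B. It expected C9-C5 to be the shorter forming bond at the transition state and N7-C8 the longer. The forecaster judged that the large release of energy would bring the transition state early on the path. Both forming bonds should still be long there.

What does an energy mean here? The setting, unless another is named: free energy (harmonic, 1 M), ωB97M-V/def2-TZVP//B3LYP-D3(BJ)/def2-SVP, the gas phase, with a barrier measured from the complex of the two partners. How high, then, is the climb? The calculation opens with a barrier of 5.3 kcal/mol at B3LYP-D3(BJ)/def2-SVP in the gas phase, in electronic energy, above the separated molecules. Next stands a barrier of 15.2 kcal/mol at ωB97M-V/def2-TZVP//B3LYP-D3(BJ)/def2-SVP in the gas phase, in free energy (harmonic, 1 M), above the complex of the two partners. The blind forecast of 21.0 kcal/mol for the barrier in free energy (harmonic, 1 M) above the complex of the two partners at ωB97M-V/def2-TZVP//B3LYP-D3(BJ)/def2-SVP in the gas phase came out 5.8 kcal/mol too high.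

What does that climb pay for? The electronic distortion energy of partner B at B3LYP-D3(BJ)/def2-SVP in the gas phase, 5.9 kcal/mol, is smaller than that of partner A, 9.4 kcal/mol. Against this stands an electronic interaction energy of -10.1 kcal/mol between the two distorted partners at the transition state at B3LYP-D3(BJ)/def2-SVP in the gas phase. And what does the whole step give back? For the whole step the calculation finds a -97.0 kcal/mol reaction energy at ωB97M-V/def2-TZVP//B3LYP-D3(BJ)/def2-SVP in the gas phase, in free energy (harmonic, 1 M), between the minima at the two ends of the path.

The lengths need checking next, one bond at a time. How long is the carbon-carbon contact at the saddle point? The optimised structure has C9-C5 measuring 2.30 Å at the transition state. The forecast of 2.22 Å for C9-C5 came out 0.08 Å too short, which counts as a hit. Then the nitrogen-carbon contact: the same structure has N7-C8 measuring 2.50 Å. The forecast of 2.48 Å for N7-C8 came out 0.02 Å too short, which counts as a hit. Long against what? For scale, the finished ring has C9-C5 measuring 1.41 Å at the product end of the path and N7-C8 measuring 1.37 Å.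

Has any charge crossed between the partners by then? The charges are IAO charges and the bond orders are of Wiberg's kind, in the IAO basis, at B3LYP-D3(BJ)/def2-SVP. Partner A has given up 0.06 e of charge at the transition state, and partner B has taken up 0.06 e of charge at the transition state.

That leaves the last question: where on the path does the transition state lie? The bond order of N7-C8 at the transition state, 0.17, is smaller than that of C9-C5, 0.24. The bonds already present in the partners show an N4-N7 bond order of 1.51 at the transition state, a C9-N4 bond order of 2.14 and a C5-C8 bond order of 2.59. C9-C5 has made 18% of its change in bond order, and N7-C8 has made 13% of its change in bond order. On average the two forming bonds stand at 15% of their change in bond order. The calculation adds a synchronicity of 0.84 at the transition state. The path has a single stage. The blind forecast that the transition state would be early holds: the transition state is early.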